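`CC(=O)OC[C:2]1=[CH:1][C@H:9](C)[S:5](=O)(=O)[CH2:4]1>>CC(=O)OC[C:2](/[CH:1]=[CH:9]/C)=[CH2:4].O=[S:5]=O`

`COC(OC)[C:2]1=[CH:1][C@H:9](C)[S:5](=O)(=O)[CH2:4]1>>COC(OC)[C:2](/[CH:1]=[CH:9]/C)=[CH2:4].O=[S:5]=O`

As drawn, from left to right, either reaction is a cheletropic loss of sulfur dioxide from a 3-sulfolene to a diene.

The single change between the two structures is the group on C2: the acetoxymethyl member carries a methylene joined through oxygen to an acetyl group, and the dimethoxymethyl member carries one carbon bearing two methoxy groups. Each molecule is a five-membered ring of C2, C1, C9, S5 and C4, with a double bond between C1 and C2. S5 is a sulfone sulfur with two oxygens, bonded to C9 and C4. C9 is a stereocentre bearing a methyl group, and C4 is a ring methylene. In both reactions two bonds break, C9-S5 and C4-S5, and no bond forms between atoms that were apart. C9-C1 rises to a double bond, C2-C4 rises to a double bond, and C1-C2 drops to a single bond. The changed group sits on C2, an atom that keeps all its neighbours and is in neither breaking bond; C2 is next to C4, which loses its bond to S5. The products are sulfur dioxide, which takes S5 and its two oxygens, and an open-chain diene that keeps the group on C2 and the methyl on C9, with the C9-C1 double bond drawn trans.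

Every barrier below is an electronic energy in the gas phase; two barriers that lie 1.0 kcal/mol or less apart count as too close to call; the geometries come from B3LYP-D3(BJ)/def2-SVP for both levels; either member's barrier starts from the reactant at its lowest located minimum.

For the acetoxymethyl member the barrier at B3LYP-D3(BJ)/def2-SVP is 16.2 kcal/mol, for the dimethoxymethyl member it is 19.9 kcal/mol: the two lie 3.7 kcal/mol apart, and the acetoxymethyl member has the lower barrier.

At ωB97M-V/def2-TZVP the barrier is 30.7 kcal/mol for the acetoxymethyl member and 32.4 kcal/mol for the dimethoxymethyl member; the acetoxymethyl member's is the lower by 1.7 kcal/mol.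

Going from B3LYP-D3(BJ)/def2-SVP to ωB97M-V/def2-TZVP, the barrier of the acetoxymethyl member moves by +14.5 kcal/mol, that of the dimethoxymethyl member by +12.5 kcal/mol; the gap between the two, counted as the dimethoxymethyl member's barrier less the acetoxymethyl member's, changes from +3.7 kcal/mol to +1.7 kcal/mol, by 2.0 kcal/mol.

Across 397 counted pairs of 293 reactions in this class, the median size of a barrier's move is 13.9 kcal/mol, that of a gap's move 0.6 kcal/mol; 1.1 kcal/mol or less is the move of eight gaps in ten; counted over the 225 pairs whose gap is called at B3LYP-D3(BJ)/def2-SVP: the same order at ωB97M-V/def2-TZVP in 188, the other order in none, too close to call in 37; this pair is one of those counted.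

With a further pair of the class in view, the estimate of the gap at ωB97M-V/def2-TZVP is the gap at B3LYP-D3(BJ)/def2-SVP, to within 1.1 kcal/mol in eight cases of ten; a single barrier is another matter: its median move, 13.9 kcal/mol, is at least twice the gap's, 0.6 kcal/mol; these numbers leave aside how near either level comes to the truth.

This pair's gap moves by 2.0 kcal/mol, beyond the allowance of 1.1 kcal/mol; the acetoxymethyl member has the lower barrier at B3LYP-D3(BJ)/def2-SVP and at ωB97M-V/def2-TZVP alike: the order holds.

How often such an estimate holds was counted on some computed cases of the class; for further cases it may hold less often.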